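Which groups sit on or next to the reacting atoms in `C[C:5]1=[CH:1][S:3][C@H:8]1c1ccccn1>>C/[C:5]([CH:1]=[S:3])=[CH:8]\c1ccccn1`?

As drawn, from left to right, this step is a four-electron ring opening of a 2H-thiete.

C8 is a stereocentre of the four-membered ring. It carries one hydrogen and a pyridine ring, joined through the carbon next to the pyridine nitrogen, and its ring neighbours are S3 and C5. C5 carries a methyl group and is drawn double to C1. C1 carries one hydrogen and is bonded to S3. The sulfur S3 carries no substituent, and its only neighbours are C1 and C8.

Which bonds change, and what is new in the open chain? S3-C8 breaks, and the ring is gone. S3-C1 rises to a double bond, which makes C1 and S3 a thioaldehyde end. C5-C8 rises to a double bond, on which the pyridine ring of C8 is drawn cis to the methyl group of C5. C1-C5 drops to a single bond.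

Geometries from B3LYP-D3(BJ)/def2-SVP; on them electronic energies in the gas phase, barriers from the reactant at its lowest located minimum. The barrier of this step: 27.0 kcal/mol at M06-2X/def2-TZVP; 27.7 kcal/mol at ωB97M-V/def2-TZVP; the move, +0.7 kcal/mol. The class's own record, 106 steps computed alike: a median move of 0.0 kcal/mol, eight of ten from -0.2 kcal/mol to +0.6 kcal/mol: this step lies over the upper end of that span. In the median the class hardly moves, by 0.0 kcal/mol: what matters is the allowance; the barrier at ωB97M-V/def2-TZVP of a next step computed alike is estimated by its barrier at M06-2X/def2-TZVP with the class's median added, give or take 0.6 kcal/mol: in eight of ten cases or more a counted step stayed within the allowance. Before anything is added, this step's two barriers stand 0.7 kcal/mol apart; with the median added the sum reads 27.0 kcal/mol and misses by 0.7 kcal/mol: outside the allowance. This step is one of the 106 steps counted.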